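`COC[C@H:2]([CH:1]=[CH2:6])[O:9][C:4](C)=[CH2:8]>>COC/[CH:2]=[CH:1]\[CH2:6][CH2:8][C:4](C)=[O:9]`

`CC(C)(C)[C@H:2]([CH:1]=[CH2:6])[O:9][C:4](C)=[CH2:8]>>CC(C)(C)/[CH:2]=[CH:1]\[CH2:6][CH2:8][C:4](C)=[O:9]`

The pair shown is made of two reactions of a single class: from left to right as drawn, a Claisen-type [3,3]-sigmatropic rearrangement of an allyl vinyl or allyl aryl ether, sulfide or amine each time.

The single change between the two reactions is the group on C2: a methoxymethyl group in the methoxymethyl member, a tert-butyl group in the tert-butyl member. The left-hand side of each reaction holds one open-chain ether. Its oxygen, O9, joins C2 to C4. C2 also bears C1, which is double-bonded to the terminal carbon C6, and C4 bears a methyl group and is double-bonded to the terminal carbon C8. The right-hand side of each reaction holds one open-chain ketone with a carbon-carbon double bond inside the chain. C4 is its carbonyl carbon, and C8 and C6 link C4 to C1. In both members the right-hand side has the new bond C8-C6, and the bond O9-C2 is gone. C4-O9 rises to a double bond, as does C2-C1, while C8-C4 and C1-C6 each drop to a single bond. On the left-hand side the changed group sits directly on C2, an atom of the bond that is lost. On the right-hand side it sits on the same atom, C2, now a carbon of the double bond to C1.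

For both members the reaction energy is taken between the reactant and the product, each at its lowest located minimum, right-hand side less left-hand side; reactants and products keep their gas-phase structures, and the solvent model is applied to these in a single-point calculation; lower means further towards the negative; at 1.0 kcal/mol or less apart, two reaction energies are too close to call; the four reaction energies are electronic energies, computed at B3LYP-D3(BJ)/def2-SVP.

The methoxymethyl member has a reaction energy of -19.8 kcal/mol in the gas phase, the tert-butyl member one of -16.5 kcal/mol: a difference of 3.3 kcal/mol, and the methoxymethyl member lies lower.

The methoxymethyl member's reaction energy in a conductor-like polarizable continuum model of toluene amounts to -20.9 kcal/mol, the tert-butyl member's to -17.3 kcal/mol; the two differ by 3.6 kcal/mol, with the methoxymethyl member the lower.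

The difference, the tert-butyl member's reaction energy less the methoxymethyl member's, is itself a reaction energy: that of a formal exchange, the tert-butyl member's reaction run forwards and the methoxymethyl member's run backwards.

The step from the gas phase to the conductor-like model of toluene changes the reaction energy of the methoxymethyl member by -1.1 kcal/mol and that of the tert-butyl member by -0.8 kcal/mol; the difference between the two changes by 0.3 kcal/mol, from +3.3 kcal/mol to +3.6 kcal/mol.

From 1,515 reactions of this class 1,477 pairs were formed and counted: this change of medium shifts a reaction energy by 0.6 kcal/mol and the difference within a pair by 0.3 kcal/mol, median sizes; in eight pairs out of ten the difference changes by at most 0.6 kcal/mol; of 1,083 pairs with a lower member in the gas phase, that member is still the lower in the conductor-like model of toluene in 1,015, the other one in none, and the call is too close in 68; this pair is part of that count.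

Looking ahead to the next pair of this class, no correction is applied: the difference in the gas phase is taken over in the conductor-like model of toluene, and eight times out of ten that misses by 0.6 kcal/mol or less; in 1,015 of the 1,083 ranked pairs the lower member stays the same; the 0.3 kcal/mol of a difference compares with 0.6 kcal/mol for a reaction energy on its own: at least double; the accuracy of the continuum model is not what these counts test.

This pair: a change of 0.3 kcal/mol in the difference, within the 0.6 kcal/mol that covers eight pairs in ten; in the gas phase as in the conductor-like model of toluene, the lower reaction energy belongs to the methoxymethyl member.

How often such an estimate holds was counted on some computed cases of the class; for further cases it may hold less often.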